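`N/[N:3]=[C:4](N)/[C:8](N)=[CH:1]/N`

Let us put the bond changes on the board. C1-N3 forms, and that is the only new bond. The other changes sit in the chain between those two atoms. C8-C1 drops to a single bond, C4-C8 rises to a double bond, and C4-N3 drops to a single bond. We draw the open chain as `N/[N:3]=[C:4](N)/[C:8](N)=[CH:1]/N` and the closed form as `N[N:3]1[C:4](N)=[C:8](N)[CH:1]1N`.

We read the chain atom by atom. N3 carries an amino group and is doubly bonded to C4. C4 carries an amino group and is singly bonded to C8. C8 carries an amino group as well and is doubly bonded to C1, the end carbon with one hydrogen and one amino group. C1 and N3 are the two ends of a chain of four atoms, so joining them closes a ring. At the saddle point the reacting atoms N3, C4, C8 and C1 form a ring of four atoms.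

We have the saddle point and the minima on both sides optimised at B3LYP-D3(BJ)/def2-SVP, and the other levels are single points on those structures. What do we want to know? How high is the barrier at the level of the optimisation? What does each of the other levels make of it? How much does the dispersion term contribute? And how far does the number move when we change functional and basis set?

We fix our bookkeeping: barriers are counted from the minimum at the reactant end of the path; unless something else is named they are given in electronic energy, in the gas phase, at B3LYP-D3(BJ)/def2-SVP. For the closure of the ring the calculation gives a barrier of 38.1 kcal/mol in electronic energy above the minimum at the reactant end of the path at B3LYP-D3(BJ)/def2-SVP in the gas phase.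

Now we go through the levels one after another, and with the saddle point and the minima on both sides kept as optimised at B3LYP-D3(BJ)/def2-SVP, the barrier in electronic energy above the minimum at the reactant end of the path in the gas phase comes to 37.8 kcal/mol at B3LYP/def2-SVP, 39.8 kcal/mol at M06-2X/def2-TZVP, 38.3 kcal/mol at ωB97M-V/def2-TZVP and 38.1 kcal/mol at B3LYP-D3(BJ)/def2-SVP.

The reaction energies get their own corner of the board. At the level of the optimisation the calculation gives a reaction energy of 28.8 kcal/mol in electronic energy between the minima at the two ends of the path at B3LYP-D3(BJ)/def2-SVP in the gas phase. Leaving out the dispersion term we find a reaction energy of 28.5 kcal/mol in electronic energy between the minima at the two ends of the path at B3LYP/def2-SVP//B3LYP-D3(BJ)/def2-SVP in the gas phase. The next functional gives a reaction energy of 26.4 kcal/mol in electronic energy between the minima at the two ends of the path at M06-2X/def2-TZVP//B3LYP-D3(BJ)/def2-SVP in the gas phase. The last one gives a reaction energy of 24.8 kcal/mol in electronic energy between the minima at the two ends of the path at ωB97M-V/def2-TZVP//B3LYP-D3(BJ)/def2-SVP in the gas phase.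

Now the shifts of the barrier, in the same order. For the dispersion term the calculation says that at B3LYP-D3(BJ)/def2-SVP, in electronic energy, the D3(BJ) dispersion term moves the barrier, counted from the minimum at the reactant end of the path, by 0.3 kcal/mol, which counts as about the same. For the next functional we find that going from B3LYP-D3(BJ)/def2-SVP to M06-2X/def2-TZVP//B3LYP-D3(BJ)/def2-SVP, in electronic energy in the gas phase, raises the barrier, counted from the minimum at the reactant end of the path, by 1.7 kcal/mol. For the last one we find that going from B3LYP-D3(BJ)/def2-SVP to ωB97M-V/def2-TZVP//B3LYP-D3(BJ)/def2-SVP, in electronic energy in the gas phase, moves the barrier, counted from the minimum at the reactant end of the path, by 0.2 kcal/mol, which counts as about the same.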